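`C[N:4]1C(=O)NC[CH:1]=[CH:3]1`

Look at N4 in the drawing: it carries a methyl group and the carbonyl carbon of a urea unit, and its third bond runs to C3, which is joined by a double bond to C1, and C1 in turn bears a methylene group. Here is the reaction you have to read: `C[N:4]1C(=O)NC[CH:1]=[CH:3]1>>C[N@@+:4]12C(=O)NC[C@@H:1]1[CH-:3]2`. The steps classed with this one are steps that start from one molecule, taken from a public data set and computed anew; they share one pattern of bonds with it: a carbon-nitrogen bond forms and a carbon-carbon double bond becomes a single bond. In the steps of one class the same bonds change and the same ones share an atom; the members have at most 10 non-hydrogen atoms. What is the reactant? It is one neutral molecule, a six-membered cyclic urea, and its ring runs through N4, the carbonyl carbon, a second nitrogen that bears a hydrogen, the methylene carbon, C1 and C3. C1 and C3 each bear one hydrogen. Where do you find the carbon-nitrogen bond of this step? It is N4-C1, which forms across the ring. And the carbon-carbon double bond? C3-C1 drops to a single bond. What is new in the product? You now have a three-membered ring of N4, C1 and C3, fused to a five-membered ring that holds N4, the carbonyl carbon, the second nitrogen, the methylene carbon and C1. N4 now bears a formal positive charge, while C3 bears a formal negative charge and keeps its hydrogen.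

Geometries from B3LYP-D3(BJ)/def2-SVP; on them electronic energies in the gas phase, barriers from the minimum at the reactant end of the path. At B3LYP-D3(BJ)/def2-SVP this step's barrier is 92.3 kcal/mol, at ωB97M-V/def2-TZVP 88.4 kcal/mol: a move by -3.9 kcal/mol. Among the 96 steps of its class computed alike the median move is -0.5 kcal/mol; between -3.4 kcal/mol and +2.8 kcal/mol lie eight of ten: this step lies under the lower end of that span. A small median move, -0.5 kcal/mol: the allowance is what to mind; for a next step of this class computed alike, add the class's median to its barrier at B3LYP-D3(BJ)/def2-SVP and allow 3.3 kcal/mol either way for the barrier at ωB97M-V/def2-TZVP: eight of ten or more of the counted steps lay inside. This step's own two misses: 3.9 kcal/mol with nothing added, 3.4 kcal/mol with the median added (91.8 kcal/mol against 88.4 kcal/mol); the second is outside the allowance. This step is itself among the 96 steps counted.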